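`C/[N:3]=[C:4](\C)[CH:5]=[O:1]`

Question: what does exchanging the hydrogen on C5 for a hydroxy group do to the barrier of the ring closure in which nitrogen and oxygen become bonded?

Begin with the structures as drawn. The hydrogen member starts from `C/[N:3]=[C:4](\C)[CH:5]=[O:1]` and the hydroxy member from `C/[N:3]=[C:4](\C)[C:5](O)=[O:1]`. In both, N3 carries a methyl group and is doubly bonded to C4. C4 carries a second methyl group and is joined to C5, the carbonyl carbon, whose oxygen is O1. The step is written `C/[N:3]=[C:4](\C)[CH:5]=[O:1]>>C[n:3]1[o:1][cH:5][c:4]1C` for the one and `C/[N:3]=[C:4](\C)[C:5](O)=[O:1]>>C[n:3]1[o:1][c:5](O)[c:4]1C` for the other. The bond N3-O1 forms, and a ring of four atoms results in each product. The varied group sits directly on C5, an atom of the reacting chain and the direct neighbour of O1, one end of the new bond.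

The forecaster reasoned that the hydroxy group would feed its lone pair into the carbonyl group and thereby stabilise the open form. It reasoned that O1 would then be less willing to give up its double-bond character during closure. The forecaster thought that donation into the new ring double bond of the product would return little of this. The aldehyde, in the forecaster's view, would have no such ground-state stabilisation to surrender. The forecaster therefore expected the hydrogen member to have the lower barrier, and it expected the difference to be moderate.

A convention comes before any energy: unless something else is named, an energy here is an electronic energy at ωB97M-V/def2-TZVP on geometries from B3LYP-D3(BJ)/def2-SVP in the gas phase, and a barrier is counted from the minimum at the reactant end of the path. On the order of the two members, the blind forecast that the hydrogen member would have the lower barrier holds: the barrier in electronic energy above the minimum at the reactant end of the path at ωB97M-V/def2-TZVP//B3LYP-D3(BJ)/def2-SVP in the gas phase for the hydrogen member, 72.0 kcal/mol, is lower than that for the hydroxy member, 86.7 kcal/mol. As computed, the barrier in electronic energy above the minimum at the reactant end of the path at ωB97M-V/def2-TZVP//B3LYP-D3(BJ)/def2-SVP in the gas phase of the hydroxy member lies 14.7 kcal/mol above that of the hydrogen member. For the size of that separation, the blind forecast of 3.0 kcal/mol for the gap by which the hydrogen member would lie below the other, both barriers taken in electronic energy above the minimum at the reactant end of the path at ωB97M-V/def2-TZVP//B3LYP-D3(BJ)/def2-SVP in the gas phase, came out 11.7 kcal/mol too small.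

Now the end of the step. The calculation finds that the reaction energy in electronic energy between the minima at the two ends of the path at ωB97M-V/def2-TZVP//B3LYP-D3(BJ)/def2-SVP in the gas phase for the hydroxy member, 69.2 kcal/mol, is higher than that for the hydrogen member, 48.4 kcal/mol. As to the position of the saddle point on the path, the transition state is late in both members.

Next come the two atoms that become bonded, each seen at the saddle point, where the reacting atoms form a ring of four atoms. One definition is needed: by bond order is meant the Wiberg bond order in the IAO basis, by charge the IAO charge, at B3LYP-D3(BJ)/def2-SVP. The varied group is attached next to O1, and there the charge on O1 at the transition state of the hydroxy member, -0.39 e, is more negative than that at the transition state of the hydrogen member, -0.33 e. At the other end of the new bond, the charge on N3 at the transition state of the hydroxy member, -0.06 e, is more positive than that at the transition state of the hydrogen member, -0.09 e.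

Which of these charges goes along with the barrier in this pair?

In this pair the lower barrier in electronic energy above the minimum at the reactant end of the path at ωB97M-V/def2-TZVP//B3LYP-D3(BJ)/def2-SVP in the gas phase goes with the less negative charge on O1 at the transition state.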